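In the reactant `CN(C)C(=O)[C@H:1]1O[CH2:4][CH:9]=[CH:7]1`, the dimethylamide group sits on C1 through its carbonyl carbon, and the ring oxygen stands between C1 and C4. The product side holds two molecules: `CN(C)C(=O)[c:1]1o[cH:4][cH:9][cH:7]1`, a furan that bears the dimethylamide group at C1, and dihydrogen, `[H][H]`. As drawn, from left to right, this step is a loss of dihydrogen from a five-membered ring (a 1,4-elimination across the ring). C1 is a stereocentre as drawn, and H1 is its one hydrogen. C4 is a methylene carbon, H4 is one of its two hydrogens, and it bears no group other than these hydrogens. The drawn double bond of the reactant ring lies between C7 and C9, with C7 bonded to C1 and C9 bonded to C4. Two bonds break, H1-C1 and C4-H4, and the new bond H1-H4 joins one hydrogen from each of these carbons into dihydrogen. On the product side, C1 carries no hydrogen and is no stereocentre, whereas C4 carries one hydrogen. With the furan ring drawn in alternating single and double bonds, C1-C7 rises to a double bond, C9-C4 rises to a double bond, and C7-C9 drops to a single bond. In this class one molecule becomes two; the geometries, the harmonic frequencies and the energies all come from one level, B3LYP-D3(BJ)/def2-SVP in the gas phase; a reaction energy here is the product side's energy less the reactant side's, taken between the separate, relaxed molecules of the two sides. This step has an electronic reaction energy of 11.0 kcal/mol; with zero-point energy it stands at 3.2 kcal/mol: a correction of -7.8 kcal/mol. Zero-point energy is what vibrations hold even at absolute zero; where one molecule splits, some of its vibrations turn into translation and rotation of the two parts, which takes from the product side's zero-point energy. Whatever the class, over 8,144 computed steps in which one molecule becomes two, the largest with 24 non-hydrogen atoms, -3.8 kcal/mol is the median correction, and from -5.0 kcal/mol to -2.4 kcal/mol lie four in five; so a step of no known class is estimated by its electronic reaction energy less 3.8 kcal/mol, with 1.4 kcal/mol as the margin. -7.7 kcal/mol is the median correction of 210 counted steps of this one class; four in five of them lie from -8.9 kcal/mol to -7.6 kcal/mol; this step lies inside that range. The class's rule gives a further step's reaction energy with zero-point energy as its electronic reaction energy less 7.7 kcal/mol, give or take 1.2 kcal/mol, that range's farthest reach from its median; it is the correction's spread that the margin measures: how accurate the reaction energy is at this level is another matter. Worked on this step, the rule by the count of molecules gives 7.2 kcal/mol; computed: 3.2 kcal/mol; 4.0 kcal/mol apart, outside the count's margin of 1.4 kcal/mol. By the class's median, 11.0 kcal/mol less 7.7 kcal/mol, the estimate for this step is 3.3 kcal/mol: a gap of 0.1 kcal/mol to the computed 3.2 kcal/mol, inside the class's margin of 1.2 kcal/mol; the nearer estimate is the class's.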